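What is the barrier of the step `[N-:6]=[N+:2]=[O:1].Fc1cccc(C[C:4]#[CH:5])c1>>Fc1cccc(C[c:4]2[o:1][n:2][n:6][cH:5]2)c1`, and how does its number depend on what is counted?

At the transition state the reacting atoms O1, N2, N6, C5 and C4 form a ring of five atoms. Nitrous oxide brings the chain O1, N2, N6, and the alkyne brings C4 and C5. C4 carries the methylene that leads to the fluorinated benzene ring, and C5 carries a hydrogen. Two bonds form, O1-C4 and N6-C5, and they close the ring. In the product, C4 is bonded to O1 and C5, and N6 is bonded to N2 and C5. As drawn, from left to right, this step is a 1,3-dipolar cycloaddition of nitrous oxide to an alkyne.

How high is the saddle point? Does the number move when zero-point energy, enthalpy and free energy replace the bare electronic energy? What do other levels give on the same structures? What does a continuum solvent do to it?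

Unless something else is named, barriers are counted from the complex of the two partners and given in electronic energy, in the gas phase, at ωB97M-V/def2-TZVP//B3LYP-D3(BJ)/def2-SVP. On that footing, the calculation finds a 31.9 kcal/mol barrier at ωB97M-V/def2-TZVP//B3LYP-D3(BJ)/def2-SVP in the gas phase, in electronic energy, above the complex of the two partners.

The kinds of energy come next. With zero-point energy included, the step has a 32.0 kcal/mol barrier at ωB97M-V/def2-TZVP//B3LYP-D3(BJ)/def2-SVP in the gas phase, in electronic energy with zero-point energy, above the complex of the two partners. The enthalpy brings a 31.0 kcal/mol barrier at ωB97M-V/def2-TZVP//B3LYP-D3(BJ)/def2-SVP in the gas phase, in enthalpy, above the complex of the two partners.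

The free energy of activation is the difference in Gibbs energy between the saddle point and the starting minimum, for a stated standard state.

The harmonic treatment yields a 33.3 kcal/mol barrier at ωB97M-V/def2-TZVP//B3LYP-D3(BJ)/def2-SVP in the gas phase, in free energy (harmonic, 1 atm), above the complex of the two partners. As a shift, going from electronic energy to free energy (harmonic, 1 atm) at B3LYP-D3(BJ)/def2-SVP in the gas phase raises the barrier, counted from the complex of the two partners, by 1.4 kcal/mol. Treating the low modes after Grimme yields a 32.9 kcal/mol barrier at ωB97M-V/def2-TZVP//B3LYP-D3(BJ)/def2-SVP in the gas phase, in free energy (low modes after Grimme, 1 atm), above the complex of the two partners. Changing the standard state brings a 33.3 kcal/mol barrier at ωB97M-V/def2-TZVP//B3LYP-D3(BJ)/def2-SVP in the gas phase, in free energy (harmonic, 1 M), above the complex of the two partners. The Grimme treatment at that standard state brings a 32.9 kcal/mol barrier at ωB97M-V/def2-TZVP//B3LYP-D3(BJ)/def2-SVP in the gas phase, in free energy (low modes after Grimme, 1 M), above the complex of the two partners.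

What of the level? In the calculation, keeping the structures of the saddle point and of the minima on both sides as B3LYP-D3(BJ)/def2-SVP gave them, the barrier in electronic energy above the complex of the two partners in the gas phase is 27.7 kcal/mol at B3LYP-D3(BJ)/def2-SVP, 25.3 kcal/mol at B3LYP-D3(BJ)/6-31G(d), 33.4 kcal/mol at ωB97X-D/def2-TZVP and 31.9 kcal/mol at ωB97M-V/def2-TZVP. Written as a shift, set against B3LYP-D3(BJ)/def2-SVP, B3LYP-D3(BJ)/6-31G(d)//B3LYP-D3(BJ)/def2-SVP lowers the barrier, counted from the complex of the two partners, by 2.4 kcal/mol; both barriers are in electronic energy in the gas phase. The remaining comparison runs the other way: set against B3LYP-D3(BJ)/def2-SVP, ωB97X-D/def2-TZVP//B3LYP-D3(BJ)/def2-SVP raises the barrier, counted from the complex of the two partners, by 5.7 kcal/mol; both barriers are in electronic energy in the gas phase.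

The solvents come last, each through two continuum models. For acetonitrile, going from the gas phase to a conductor-like polarizable continuum model of acetonitrile at B3LYP-D3(BJ)/def2-SVP, in electronic energy, moves the barrier, counted from the complex of the two partners, by 0.4 kcal/mol: the two values count as about the same. With the second model, going from the gas phase to the SMD (solvation model based on density) continuum model of acetonitrile at B3LYP-D3(BJ)/def2-SVP, in electronic energy, moves the barrier, counted from the complex of the two partners, by 0.1 kcal/mol: the two values count as about the same. For toluene, going from the gas phase to a conductor-like polarizable continuum model of toluene at B3LYP-D3(BJ)/def2-SVP, in electronic energy, moves the barrier, counted from the complex of the two partners, by 0.3 kcal/mol: the two values count as about the same. With the second model, going from the gas phase to the SMD (solvation model based on density) continuum model of toluene at B3LYP-D3(BJ)/def2-SVP, in electronic energy, moves the barrier, counted from the complex of the two partners, by 0.3 kcal/mol: the two values count as about the same.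

Where does the step lead? The step has a -43.4 kcal/mol reaction energy at ωB97M-V/def2-TZVP//B3LYP-D3(BJ)/def2-SVP in the gas phase, in electronic energy, between the minima at the two ends of the path. It also has a -41.5 kcal/mol reaction energy at B3LYP-D3(BJ)/def2-SVP in the gas phase, in electronic energy, between the minima at the two ends of the path.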